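How much does the barrier of `[H]/[N:9]=[CH:6]/OC.N[CH:2](O)[OH:3]>>N[C:2](O)=[O:3].CO[CH2:6][NH2:9]` depend on the kind of calculation, and what do I allow for on a next step of this sort?

The bonds to make are H2-C6 and H3-N9, and the bonds to break are C2-H2 and O3-H3. The bonds that change in this step: a carbon-hydrogen bond forms, a hydrogen-nitrogen bond forms, a carbon-hydrogen bond breaks, a hydrogen-oxygen bond breaks, a carbon-oxygen single bond becomes a double bond and a carbon-nitrogen double bond becomes a single bond; the members of its class, steps that start from two molecules, drawn from a public data set and recomputed here, share this pattern. Of a structure only the changing bonds, and which of them have an atom in common, decide on membership; 8 non-hydrogen atoms is the largest member's size.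

Take the two molecules in turn. In the molecule on the left, C6 bears one hydrogen and a methoxy group and is doubly bonded to N9, which carries one hydrogen of its own. In the second molecule, C2 bears four groups: H2, an amino group, a hydroxyl group, and O3, which carries H3 as a second hydroxyl group. Both hydrogens that change partner belong to this second molecule: H2 passes from C2 to C6, and H3 passes from O3 to N9. At the saddle point the reacting atoms form a ring of six atoms: C2, O3, H3, N9, C6 and H2, in that sequence. The products are new in this: C2 now bears O3 as a carbonyl oxygen, and C6 bears the former H2 as its second hydrogen, joined by the single bond C6-N9 to an amino group that holds H3.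

Gas phase, electronic energies, barriers from the separated molecules; the geometries come from B3LYP-D3(BJ)/def2-SVP. Between M06-2X/def2-TZVP and ωB97M-V/def2-TZVP this step's barrier moves by -0.1 kcal/mol: from 32.3 kcal/mol to 32.2 kcal/mol. The 31 steps of its class computed alike show 0.0 kcal/mol in the median for that change, eight of ten between -1.0 kcal/mol and +0.5 kcal/mol: this step lies inside that span. The class's median move is small, 0.0 kcal/mol, so it is the allowance that counts; for a next step of this class computed alike, add the class's median to its barrier at M06-2X/def2-TZVP and allow 1.0 kcal/mol either way for the barrier at ωB97M-V/def2-TZVP: it held in eight of ten or more of these steps. This step's own two misses: 0.1 kcal/mol with nothing added, 0.1 kcal/mol with the median added (32.3 kcal/mol against 32.2 kcal/mol); the second is within the allowance. The 31 steps counted include this step.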